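Student: Can you walk me through how this molecule comes apart into two, and how high the barrier is on the way?

Tutor: Gladly, and we begin with the drawing alone: `C[CH2:4]/[N:3]=[N:9]\[C:7](=O)O>>C[CH:4]=[N+:3]=[N-:9].O=[CH:7]O`. On the left, N3 carries an ethyl group, bound through C4, and C4 bears the methyl group and the hydrogen H4. N9 carries C7, and C7 bears a carbonyl oxygen and a hydroxyl group. N3 and N9 are joined by a double bond. On the right stand two molecules. One holds C4, N3 and N9 in a chain, with a formal positive charge on N3 and a formal negative charge on N9. The other holds C7, which still has its carbonyl oxygen and its hydroxyl group and now bears the former H4.

Reading across the arrow, H4 has moved from C4 to C7. Two bonds break, C4-H4 and C7-N9, and one new bond forms, C7-H4. C4-N3 rises to a double bond. N9-N3 is drawn double on both sides. At the transition state the reacting atoms C4, N3, N9, C7 and H4 form a ring of five atoms.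

Along the path the bonds change in one stage. For the numbers ahead, barriers are counted from the minimum at the reactant end of the path; unless something else is named they are given in electronic energy, in the gas phase, at B3LYP-D3(BJ)/def2-SVP. As for the bonds, bond orders are Wiberg bond orders in the IAO basis and charges are IAO charges.

Let us follow the path now from the reactant end. Keep your eye on C7 with N9 and the former H4, and on C4 with H4. 2% into the stretch of the path in which the bonds change, the electronic energy at B3LYP-D3(BJ)/def2-SVP in the gas phase stands at 9.1 kcal/mol above the minimum at the reactant end of the path; C7-H4 is 2.18 Å long (bond order 0.02), C7-N9 is 1.64 Å long (0.84), C4-H4 is 1.10 Å long (0.92).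

Where on the path does the transition state lie? The transition state comes at 68% of the stretch of the path in which the bonds change. And how far have the bond changes come there? Judged by how far the bond changes have come, the transition state is central. How high does the energy stand at that point? The calculation arrives at a barrier in electronic energy above the minimum at the reactant end of the path at B3LYP-D3(BJ)/def2-SVP in the gas phase that comes to 44.2 kcal/mol. Beside it stands a barrier in electronic energy above the minimum at the reactant end of the path at ωB97M-V/def2-TZVP//B3LYP-D3(BJ)/def2-SVP in the gas phase that comes to 50.2 kcal/mol.

Now read the same three bonds again, C7-H4, C7-N9 and C4-H4, on the product side of the transition state. 99% into the stretch of the path in which the bonds change, the electronic energy at B3LYP-D3(BJ)/def2-SVP in the gas phase stands at 26.0 kcal/mol above the minimum at the reactant end of the path; C7-H4 is 1.12 Å long (bond order 0.85), C7-N9 is 2.54 Å long (0.05), C4-H4 is 1.89 Å long (0.06). At 99% of that stretch the path is not yet at its end: the energy there lies 19.7 kcal/mol above the minimum at the product end of the path. The calculation finds a reaction energy of 6.3 kcal/mol in electronic energy between the minima at the two ends of the path at B3LYP-D3(BJ)/def2-SVP in the gas phase.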